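How far apart do two reaction energies of one step stand, and in which direction?

Look at what sits on the reacting atoms in `C1C[N+:8]([O-:3])=[CH:5]C1.C[C:2](C=O)=[CH2:7]>>C[C@@:2]1(C=O)[C@H:5]2CCC[N:8]2[O:3][CH2:7]1`. As drawn, from left to right, this step is a 1,3-dipolar cycloaddition of a nitrone to an alkene. The nitrone is `[O-:3][N+:8]1=[CH:5]CCC1`, a five-membered ring that holds both N8 and C5. C5 carries one hydrogen and is joined to N8 by a double bond. N8 bears a positive formal charge, and O3, attached to N8, bears a negative one. The alkene is `[CH2:7]=[C:2](C)C=O`. Its C7 is a methylene end with two hydrogens. Its C2 carries a methyl group and a formyl group, and the carbonyl of that formyl group stands directly next to the double bond C2-C7. The right side holds one molecule, `C[C@:2]1(C=O)[CH2:7][O:3][N:8]2CCC[C@@H:5]21`. There, C5-C2 is a new bond and O3-C7 is a new bond. C5-N8 drops to a single bond, and C2-C7 drops to a single bond. The formal charges on N8 and O3 are gone. The product is bicyclic: a new five-membered ring runs through O3, N8, C5, C2 and C7, and it shares the bond C5-N8 with the ring of the nitrone. C2 and C5 are stereocentres as drawn, and C2 bears no hydrogen.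

Both reaction energies are differences between the separate, relaxed molecules of the two sides, product side less reactant side; everything here is at B3LYP-D3(BJ)/def2-SVP in the gas phase, the geometries and harmonic frequencies too; the class is one in which two molecules become one; free energies are for ideal gases at 298.15 K, each species at 1 atm. For this step the calculation gives a reaction energy of -21.2 kcal/mol in electronic energy and of -3.6 kcal/mol in free energy: its correction is +17.6 kcal/mol. Two molecules end as one, so free motion has turned into vibration: the entropy term alone comes to +14.7 kcal/mol; beside the entropy term stands +2.9 kcal/mol of zero-point energy and thermal enthalpy. Across all classes, over 22,021 computed steps in which two molecules become one (none larger than 28 non-hydrogen atoms), the corrections centre on a median of +18.1 kcal/mol, with four in five between +16.1 kcal/mol and +19.7 kcal/mol; so a step of no known class is estimated by its electronic reaction energy plus 18.1 kcal/mol, with 2.0 kcal/mol as the margin. The margin is too narrow for some kinds of joining, though, whose correction is only about 15 kcal/mol. The 493 steps counted for this class have their median correction at +17.5 kcal/mol, and four in five of the corrections lie between +16.6 kcal/mol and +18.5 kcal/mol; this step lies inside that range. On a further step of the class the estimate of the reaction energy in free energy is its electronic reaction energy plus 17.5 kcal/mol, give or take 1.0 kcal/mol, as far as that range reaches from the median; the margins told here describe the correction's spread, not the reaction energy's accuracy. This step by the coarser rule: -3.1 kcal/mol, against -3.6 kcal/mol from the calculation, a gap of 0.5 kcal/mol, inside that rule's margin of 2.0 kcal/mol. With the class's median instead, -21.2 kcal/mol plus 17.5 kcal/mol makes -3.7 kcal/mol, 0.1 kcal/mol away from the computed -3.6 kcal/mol, inside the class's margin of 1.0 kcal/mol; on this step the class's rule is the closer of the two.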